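The 3-furyl member: `c1cc(-c2ccoc2)[n:6][c:8]([N:9]=[N+:5]=[N-:2])c1>>c1cc(-c2ccoc2)[n:6]2[n:2][n:5][n:9][c:8]2c1`

The bromo member: `Brc1ccc[c:8]([N:9]=[N+:5]=[N-:2])[n:6]1>>Brc1ccc[c:8]2[n:9][n:5][n:2][n:6]12`

Read from left to right, both reactions drawn here are of one class: each is an azide-tetrazole ring closure.

Both reactions share one reacting core. Each reactant is a pyridine, a six-membered ring that holds the ring nitrogen N6. On C8, a ring carbon bonded to N6, stands an azide group: a chain of three nitrogens with N9 bonded to C8, N5 in the middle and N2 at the free end, drawn with a positive formal charge on N5 and a negative one on N2. In both members N2 bonds to N6. This new bond, N6-N2, closes a ring, and no bond is drawn as breaking. The new ring has five atoms, N6, N2, N5, N9 and C8, four of them nitrogen, and it shares N6 and C8 with the six-membered ring. The one group that differs stands on the other ring carbon bonded to N6: a furan ring in the 3-furyl member, attached through a carbon that has no bond to the furan oxygen, and a bromine atom in the bromo member. It therefore sits on a carbon next to N6, an atom that takes on a new bond, and that carbon is itself drawn with no bond formed or broken. Each product is an uncharged fused bicycle, a tetrazole ring joined to the six-membered ring, in which N6 is bonded to three ring atoms and the group keeps its carbon.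

Both media use one set of geometries, optimised in the gas phase; the kind of energy and the level stay the same throughout: electronic energy, at B3LYP-D3(BJ)/def2-SVP; either member's barrier starts from the reactant at its lowest located minimum; gaps of 1.0 kcal/mol or less are left uncalled. The 3-furyl member's barrier stands at 19.6 kcal/mol and the bromo member's at 22.7 kcal/mol in the gas phase; the 3-furyl member's is the lower by 3.1 kcal/mol. In a conductor-like polarizable continuum model of acetonitrile the barrier is 18.7 kcal/mol for the 3-furyl member and 21.6 kcal/mol for the bromo member; the gap is 2.9 kcal/mol, and the lower barrier is the 3-furyl member's. The 3-furyl member's barrier moves by -0.9 kcal/mol from the gas phase to the conductor-like model of acetonitrile, the bromo member's by -1.1 kcal/mol; with its sign, as the bromo member's barrier less the 3-furyl member's, the gap reads +3.1 kcal/mol and then +2.9 kcal/mol: a move of 0.2 kcal/mol. Over 424 counted pairs, made of 368 reactions of this class, the median size of a barrier's move is 1.0 kcal/mol, that of a gap's move 0.3 kcal/mol; 0.5 kcal/mol or less is the move of eight gaps in ten; the order that is called in the gas phase, in 82 pairs, stands in the conductor-like model of acetonitrile in 59, is turned round in none and is too close to call in 23; this pair is among those counted. For a further pair of this class, the estimate of the gap in the conductor-like model of acetonitrile is the gap in the gas phase, to within 0.5 kcal/mol in eight cases of ten; against a gap's 0.3 kcal/mol, a barrier's own median move is 1.0 kcal/mol: twice as much or more; what is counted is what the change of medium does to a pair's gap, not the error of the continuum model. With 0.2 kcal/mol, the move of this pair's gap lies within the allowance of 0.5 kcal/mol; and the order stands: the lower barrier is the 3-furyl member's in the gas phase and in the conductor-like model of acetonitrile.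

How often such an estimate holds was counted on some computed cases of the class; for further cases it may hold less often.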